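A: The bonds to make and break all stand in `C=[C:1](C)[CH:3](N)[CH2:2][OH:8]>>C=[C:1](C)/[CH:2]=[CH:3]/N.[OH2:8]`. O8-H2 and C2-C1 form; C2-H2, C3-C1 and C2-O8 break.

B: That is two bonds formed and three broken. What about C3-C2?

A: C3-C2 rises to a double bond. In the drawn product, C2 and C3 are doubly bonded, and the nitrogen stays on C3.

B: Then look at C2. It starts with O8 and H2 attached, and those two atoms end up joined to each other as water. C2 takes up C1 in their place.

A: Yes, and C1 keeps its methyl group and its methylene end. Its partner changes from C3 to C2, so the branch shifts across to the neighbouring carbon while water is lost.

B: Where do the structures along this path come from?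

A: The saddle point and the minima on both sides were optimised at B3LYP-D3(BJ)/def2-SVP in the gas phase. Every other level is a single point on those geometries.

B: Then two things are open. How high is the saddle point, and how far does the number differ from level to level? And what separates the two ends of the path?

A: Start at home. The level is B3LYP-D3(BJ)/def2-SVP in the gas phase and the energies are given in electronic energy, unless something else is named; a barrier is counted from the minimum at the reactant end of the path. The calculation arrives at a barrier in electronic energy above the minimum at the reactant end of the path at B3LYP-D3(BJ)/def2-SVP in the gas phase that comes to 82.9 kcal/mol. Beside it stands a -1.4 kcal/mol reaction energy in electronic energy between the minima at the two ends of the path at B3LYP-D3(BJ)/def2-SVP in the gas phase.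

B: Keep the basis set and change the level. What comes out?

A: On those geometries the calculation yields a barrier in electronic energy above the minimum at the reactant end of the path at B3LYP/def2-SVP//B3LYP-D3(BJ)/def2-SVP in the gas phase that comes to 83.0 kcal/mol. For the whole step it has a -2.8 kcal/mol reaction energy in electronic energy between the minima at the two ends of the path at B3LYP/def2-SVP//B3LYP-D3(BJ)/def2-SVP in the gas phase. Going from B3LYP-D3(BJ)/def2-SVP to B3LYP/def2-SVP//B3LYP-D3(BJ)/def2-SVP, in electronic energy in the gas phase, moves the barrier, counted from the minimum at the reactant end of the path, by 0.1 kcal/mol, which counts as about the same.

B: Now the two levels on the other basis set. Which one do you take up next?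

A: On the same geometries the next calculation delivers a barrier in electronic energy above the minimum at the reactant end of the path at M06-2X/def2-TZVP//B3LYP-D3(BJ)/def2-SVP in the gas phase that comes to 87.2 kcal/mol. The two ends of the step are then separated by a 2.2 kcal/mol reaction energy in electronic energy between the minima at the two ends of the path at M06-2X/def2-TZVP//B3LYP-D3(BJ)/def2-SVP in the gas phase. Going from B3LYP-D3(BJ)/def2-SVP to M06-2X/def2-TZVP//B3LYP-D3(BJ)/def2-SVP, in electronic energy in the gas phase, raises the barrier, counted from the minimum at the reactant end of the path, by 4.3 kcal/mol.

B: And the remaining level, on those same geometries?

A: Those geometries there carry a barrier in electronic energy above the minimum at the reactant end of the path at ωB97M-V/def2-TZVP//B3LYP-D3(BJ)/def2-SVP in the gas phase that comes to 83.9 kcal/mol. The step there carries a 2.5 kcal/mol reaction energy in electronic energy between the minima at the two ends of the path at ωB97M-V/def2-TZVP//B3LYP-D3(BJ)/def2-SVP in the gas phase.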